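`C=[CH:3][O:4]C.N/[CH:6]=[CH:2]\N`

Let us put the bonds on the whiteboard and go through them by label. C3-C6 forms and O4-C2 forms. C3-O4 breaks. The two molecules are `C=[CH:3][O:4]C` and `N/[CH:6]=[CH:2]\N`, and what comes out is `C=[CH:3][C@@H:6](N)[C@@H:2](N)[O:4]C`.

Reading the drawings: in the vinyl ether, C3 carries the methoxy oxygen O4 and is also the inner carbon of the vinyl group. In the diamine, C6 and C2 are the two alkene carbons, each bearing an amino group. In the product the vinyl group stands on C6 and the methoxy group on C2. C2-C6 drops to a single bond. At the saddle point the reacting atoms C3, O4, C2 and C6 form a ring of four atoms.

We have one set of optimised structures, the saddle point and the minima on both sides, and the other levels are single points on these structures. How high is the barrier at the level of the geometries? For everything we write from here on, the level is B3LYP-D3(BJ)/def2-SVP in the gas phase and the energies are given in electronic energy, unless something else is named; a barrier is counted from the separated molecules. The saddle point then stands for a 42.8 kcal/mol barrier in electronic energy above the separated molecules at B3LYP-D3(BJ)/def2-SVP in the gas phase.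

What does the number become once the dispersion term is left out? On the same structures we get a 48.9 kcal/mol barrier in electronic energy above the separated molecules at B3LYP/def2-SVP//B3LYP-D3(BJ)/def2-SVP in the gas phase. Written as a shift, at B3LYP-D3(BJ)/def2-SVP, in electronic energy, the D3(BJ) dispersion term lowers the barrier, counted from the separated molecules, by 6.1 kcal/mol.

Then we turn to the third level on our board. What does it make of this saddle point? Here the calculation returns a 48.1 kcal/mol barrier in electronic energy above the separated molecules at ωB97M-V/def2-TZVP//B3LYP-D3(BJ)/def2-SVP in the gas phase. As for the shift against the level of the geometries, going from B3LYP-D3(BJ)/def2-SVP to ωB97M-V/def2-TZVP//B3LYP-D3(BJ)/def2-SVP, in electronic energy in the gas phase, raises the barrier, counted from the separated molecules, by 5.3 kcal/mol.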